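`C[C:6](C)=[CH:1]C[C:4](C)(O)[CH:3]=O`

I start with the ring in which the bonds change. At the saddle point the reacting atoms C1, C6, C3 and C4 form a ring of four atoms. Let me place them in the reactant `C[C:6](C)=[CH:1]C[C:4](C)(O)[CH:3]=O`.

C6 carries two methyl groups and is doubly bonded to C1. C1 is linked through a methylene group to C4. C4 bears a methyl group, a hydroxyl group and the aldehyde carbon C3. That is the whole molecule.

Now the product `C[C:6](C)([CH:3]=O)[CH:1]1C[C:4]1(C)O`. The aldehyde carbon C3 sits on C6. C4 is joined to C1. I write the changes down one by one. C4-C3 breaks. C6-C3 forms. C4-C1 forms. C6-C1 drops to a single bond. The formyl group leaves one carbon and arrives on another, and the carbon it left takes up the other end of the former double bond.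

What ring does the product hold? C1, the methylene carbon and C4 are now joined in a circle, so it is a three-membered ring. It keeps the hydroxyl and the methyl group on C4.

I commit to that reading of the step. Two bonds form and one breaks, all in the same step.

Now the questions. How high is the barrier of such a step? What does the product cost against the reactant? And how does each number come out when other levels are applied to the same optimised structures?

I need a convention before any energy: energies are given in electronic energy at B3LYP-D3(BJ)/def2-SVP in the gas phase, unless something else is named, and a barrier is counted from the minimum at the reactant end of the path.

I take the geometry's own level to begin with. The optimised saddle point stands at a barrier in electronic energy above the minimum at the reactant end of the path at B3LYP-D3(BJ)/def2-SVP in the gas phase that comes to 68.3 kcal/mol. For the two ends of the path the calculation finds a reaction energy of 8.5 kcal/mol in electronic energy between the minima at the two ends of the path at B3LYP-D3(BJ)/def2-SVP in the gas phase.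

Next the level with the same basis set, as a single point. Here I get a barrier in electronic energy above the minimum at the reactant end of the path at B3LYP/def2-SVP//B3LYP-D3(BJ)/def2-SVP in the gas phase that comes to 68.9 kcal/mol. As for the shift, in electronic energy in the gas phase, the change from B3LYP-D3(BJ)/def2-SVP to B3LYP/def2-SVP//B3LYP-D3(BJ)/def2-SVP moves the barrier, counted from the minimum at the reactant end of the path, by 0.6 kcal/mol, which counts as about the same. The ends of the path are separated by a reaction energy of 8.9 kcal/mol in electronic energy between the minima at the two ends of the path at B3LYP/def2-SVP//B3LYP-D3(BJ)/def2-SVP in the gas phase.

Then the next level by name. This single point yields a barrier in electronic energy above the minimum at the reactant end of the path at M06-2X/def2-TZVP//B3LYP-D3(BJ)/def2-SVP in the gas phase that comes to 68.1 kcal/mol. Against the geometry's own level, in electronic energy in the gas phase, the change from B3LYP-D3(BJ)/def2-SVP to M06-2X/def2-TZVP//B3LYP-D3(BJ)/def2-SVP moves the barrier, counted from the minimum at the reactant end of the path, by 0.2 kcal/mol, which counts as about the same. Alongside comes a reaction energy of 6.5 kcal/mol in electronic energy between the minima at the two ends of the path at M06-2X/def2-TZVP//B3LYP-D3(BJ)/def2-SVP in the gas phase.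

One level remains. For the ends of the path it has a reaction energy of 7.4 kcal/mol in electronic energy between the minima at the two ends of the path at ωB97M-V/def2-TZVP//B3LYP-D3(BJ)/def2-SVP in the gas phase. For the climb to the saddle point it has a barrier in electronic energy above the minimum at the reactant end of the path at ωB97M-V/def2-TZVP//B3LYP-D3(BJ)/def2-SVP in the gas phase that comes to 69.3 kcal/mol.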